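Take the step as drawn and read off the groups: `[H]/[N:9]=[C:3](\C)C(C)N.O=[CH2:5]>>CC(N)[CH:3](C)[NH:9][CH:5]=O`. On the left stands an imine, and its carbon C3 carries a methyl group and a neighbouring carbon, which in turn bears an amino group and a second methyl group. Its nitrogen N9 carries a single hydrogen. The partner is formaldehyde, whose carbon C5 carries the doubly bonded oxygen and two hydrogens, one of them H5. What changes in this step is this: a carbon-hydrogen bond forms, a carbon-nitrogen bond forms, a carbon-hydrogen bond breaks and a carbon-nitrogen double bond becomes a single bond; the class of this step holds steps that start from two molecules, taken from a public data set and computed anew, that share one pattern of such changes with it. The sorting looks at the changing bonds and at which of them share an atom, at nothing beyond in the molecules; the members hold up to 9 non-hydrogen atoms. Now put labels on those changes. Where does H5 go? It leaves C5 for C3: C5-H5 breaks and C3-H5 forms. And what does C5 bond to? It bonds to N9: N9-C5 forms in the same step, and C3-N9 drops to a single bond. At the saddle point, C3, N9, C5 and H5 form a ring of four atoms. What is new in the product, `CC(N)[CH:3](C)[NH:9][CH:5]=O`? C3 now bears the former H5 and is singly bonded to N9, which gives it four different groups. N9 now bears C5, which is left with its oxygen and one hydrogen as a formamide group. On geometries from B3LYP-D3(BJ)/def2-SVP throughout: electronic energies in the gas phase, with barriers from the separated molecules. From B3LYP-D3(BJ)/def2-SVP to ωB97M-V/def2-TZVP this step's barrier goes from 38.8 kcal/mol to 41.9 kcal/mol: by +3.1 kcal/mol. Among the 32 steps of its class computed alike the median move is +4.4 kcal/mol; between +3.1 kcal/mol and +6.6 kcal/mol lie eight of ten: this step lies at the lower edge of that span. The barrier at ωB97M-V/def2-TZVP of a next step computed alike is estimated by its barrier at B3LYP-D3(BJ)/def2-SVP with the class's median added, give or take 2.2 kcal/mol: it held in eight of ten or more of these steps. Taken as it is, this step's barrier at B3LYP-D3(BJ)/def2-SVP misses the one at ωB97M-V/def2-TZVP by 3.1 kcal/mol; with the median added it reads 43.2 kcal/mol and misses by 1.3 kcal/mol: within the allowance. This step is itself among the 32 steps counted.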